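`CC(=O)[C@H:8]1[C:6](=O)[O:3][C:1]1=C(C)C`

An acetyl group and one hydrogen sit on C8, the stereocentre of `CC(=O)[C@H:8]1[C:6](=O)[O:3][C:1]1=C(C)C`. Bonded to C8 is C6, a carbonyl carbon, which bears its own exocyclic oxygen and is bonded to the ring oxygen O3. O3 is bonded in turn to C1, which carries an exocyclic double bond to a carbon with two methyl groups. C1 is also bonded to C8, and these four atoms make up a four-membered ring.

What does the reaction look like on both sides of the arrow? The whole change is drawn as `CC(=O)[C@H:8]1[C:6](=O)[O:3][C:1]1=C(C)C>>CC(=O)[CH:8]=[C:6]=O.CC(C)=[C:1]=[O:3]`. As drawn, from left to right, this step is a [2+2] cycloreversion of a 4-alkylidene beta-lactone to two ketenes.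

Which bonds of the ring are lost? Two bonds break: C8-C1 and C6-O3. They stand opposite each other in the ring, and each joins one half of the drawn molecule to the other.

What becomes of the two remaining ring bonds? C8-C6 rises to a double bond, and O3-C1 rises to a double bond. C6 now has two double bonds, one to C8 and one to its exocyclic oxygen. C1 also has two double bonds, one to O3 and one to the carbon with the two methyl groups.

Where does each group end up? The acetyl group and the hydrogen stay on C8 in `CC(=O)[CH:8]=[C:6]=O`, and C8 is a stereocentre no longer. The two methyl groups end up in `CC(C)=[C:1]=[O:3]`, along with the former ring oxygen O3. Each ketene holds one of the two lactone oxygens of the reactant.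

On geometries from B3LYP-D3(BJ)/def2-SVP throughout: electronic energies in the gas phase, with barriers from the reactant at its lowest located minimum. Between B3LYP/def2-SVP and B3LYP-D3(BJ)/def2-SVP this step's barrier moves by -1.8 kcal/mol: from 50.8 kcal/mol to 49.0 kcal/mol. In its class, 54 steps computed alike, the same change comes to -1.3 kcal/mol in the median and to between -1.8 kcal/mol and -0.9 kcal/mol in eight of ten: this step lies at the lower edge of that span. For a next step of this class computed alike: add the class's median to the barrier at B3LYP/def2-SVP and allow for 0.5 kcal/mol: in eight of ten or more of these steps the sum lay that near the barrier at B3LYP-D3(BJ)/def2-SVP. For this step the sum is 49.5 kcal/mol and the barrier at B3LYP-D3(BJ)/def2-SVP 49.0 kcal/mol: 0.5 kcal/mol apart, within the allowance; without the median added the miss is 1.8 kcal/mol; this step is one of the 54 steps counted.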